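In `C[CH:9]=[C:2]=O`, C9 bears a methyl group and a hydrogen and is double-bonded to C2, the central carbon of this ketene. In `CCC(C)=[C:5]=[O:3]`, the central carbon C5 is double-bonded to O3 and to a carbon bearing a methyl and an ethyl group.

Which bonds change? The step reads `C[CH:9]=[C:2]=O.CCC(C)=[C:5]=[O:3]>>CC/C(C)=[C:5]1/[C@@H:9](C)[C:2](=O)[O:3]1`. Two bonds form, C9-C5 and C2-O3. C9-C2 drops to a single bond, and C5-O3 drops to a single bond. The product `CC/C(C)=C1\OC(=O)[C@@H]1C` holds a four-membered ring with an exocyclic double bond.

The step drawn here, read from left to right, is a [2+2] cycloaddition of two ketenes to a 4-alkylidene beta-lactone (the diketene type).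

What height would one expect from these structures? The forecaster reasoned that alkyl groups on both ketenes should raise the barrier above that of the unsubstituted case. It expected them to stabilize the reactants by donation into the central carbon. The two alkyl groups next to C5 were expected to hinder the approach of C9. The forecaster judged that the disubstituted ketene would soften that penalty by acting through its oxygen.

How high is the climb in the calculation? Barriers are counted from the separated molecules; unless something else is named they are given in electronic energy, in the gas phase, at ωB97M-V/def2-TZVP//B3LYP-D3(BJ)/def2-SVP. For this saddle point the calculation finds a barrier of 20.2 kcal/mol in electronic energy above the separated molecules at ωB97M-V/def2-TZVP//B3LYP-D3(BJ)/def2-SVP in the gas phase. The blind forecast of 29.0 kcal/mol for the barrier in electronic energy above the separated molecules at ωB97M-V/def2-TZVP//B3LYP-D3(BJ)/def2-SVP in the gas phase lies 8.8 kcal/mol over the calculated value.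

Does that height survive once the nuclei move? The first correction is zero-point motion. With it the calculation has a barrier of 21.8 kcal/mol in electronic energy with zero-point energy above the separated molecules at ωB97M-V/def2-TZVP//B3LYP-D3(BJ)/def2-SVP in the gas phase.

The enthalpy of activation is the heat content of the saddle point minus that of the reactants, with thermal motion included. Its value here is a barrier of 20.8 kcal/mol in enthalpy above the separated molecules at ωB97M-V/def2-TZVP//B3LYP-D3(BJ)/def2-SVP in the gas phase.

What of the free energy? Four numbers answer, one for each pairing of low-mode treatment and standard state. The first is a barrier of 34.8 kcal/mol in free energy (harmonic, 1 atm) above the separated molecules at ωB97M-V/def2-TZVP//B3LYP-D3(BJ)/def2-SVP in the gas phase. Beside it stands a barrier of 32.9 kcal/mol in free energy (harmonic, 1 M) above the separated molecules at ωB97M-V/def2-TZVP//B3LYP-D3(BJ)/def2-SVP in the gas phase. Then come a barrier of 35.3 kcal/mol in free energy (low modes after Grimme, 1 atm) above the separated molecules at ωB97M-V/def2-TZVP//B3LYP-D3(BJ)/def2-SVP in the gas phase and a barrier of 33.4 kcal/mol in free energy (low modes after Grimme, 1 M) above the separated molecules at ωB97M-V/def2-TZVP//B3LYP-D3(BJ)/def2-SVP in the gas phase.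

What happens when the geometries stay and the method changes? The barrier in electronic energy above the separated molecules in the gas phase, always with the saddle point and the minima on both sides as optimised at B3LYP-D3(BJ)/def2-SVP, comes to 17.2 kcal/mol at B3LYP-D3(BJ)/def2-SVP, 20.3 kcal/mol at B3LYP-D3(BJ)/def2-TZVP, 19.3 kcal/mol at ωB97X-D/def2-SVP and 20.2 kcal/mol at ωB97M-V/def2-TZVP. Going from B3LYP-D3(BJ)/def2-SVP to B3LYP-D3(BJ)/def2-TZVP//B3LYP-D3(BJ)/def2-SVP, in electronic energy in the gas phase, raises the barrier, counted from the separated molecules, by 3.1 kcal/mol. Going from B3LYP-D3(BJ)/def2-SVP to ωB97X-D/def2-SVP//B3LYP-D3(BJ)/def2-SVP, in electronic energy in the gas phase, raises the barrier, counted from the separated molecules, by 2.1 kcal/mol.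

And a surrounding solvent? Two solvents come last, each with two models. Going from the gas phase to a conductor-like polarizable continuum model of acetonitrile at B3LYP-D3(BJ)/def2-SVP, in electronic energy, lowers the barrier, counted from the separated molecules, by 5.5 kcal/mol. Going from the gas phase to the SMD (solvation model based on density) continuum model of acetonitrile at B3LYP-D3(BJ)/def2-SVP, in electronic energy, lowers the barrier, counted from the separated molecules, by 4.9 kcal/mol. Going from the gas phase to a conductor-like polarizable continuum model of toluene at B3LYP-D3(BJ)/def2-SVP, in electronic energy, lowers the barrier, counted from the separated molecules, by 2.8 kcal/mol. Going from the gas phase to the SMD (solvation model based on density) continuum model of toluene at B3LYP-D3(BJ)/def2-SVP, in electronic energy, lowers the barrier, counted from the separated molecules, by 1.3 kcal/mol.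

Where does the step lead? The forecaster reasoned that the gain from two new single bonds, one of them a strong ester bond, would outweigh the cost of the small ring. It reasoned that alkyl stabilization of the reactants should trim that gain, and that the step should still run clearly downhill.

The path ends with a reaction energy of -28.1 kcal/mol in electronic energy between the minima at the two ends of the path at B3LYP-D3(BJ)/def2-SVP in the gas phase. A second figure for the same path is a reaction energy of -30.7 kcal/mol in electronic energy between the minima at the two ends of the path at ωB97M-V/def2-TZVP//B3LYP-D3(BJ)/def2-SVP in the gas phase. Beside these stands a reaction energy of -34.3 kcal/mol in electronic energy between the separate, relaxed molecules of the two sides at ωB97M-V/def2-TZVP//B3LYP-D3(BJ)/def2-SVP in the gas phase. On the overall energy, the blind forecast of -22.0 kcal/mol for the reaction energy in electronic energy between the separate, relaxed molecules of the two sides at ωB97M-V/def2-TZVP//B3LYP-D3(BJ)/def2-SVP in the gas phase lies 12.3 kcal/mol over the calculated value.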